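The drawing comes first: `O=C1CC[N+:7](=[CH2:3])[N-:1]1.CC(C)[C:5]#[CH:8]>>CC(C)[C:5]1=[CH:8][N:1]2C(=O)CC[N:7]2[CH2:3]1`. N1 carries the formal negative charge and sits next to the ring carbonyl carbon. N7 carries the formal positive charge and a double bond to the methylene carbon C3. On the alkyne, C5 bears the isopropyl group and C8 bears a single hydrogen.

Which bonds change? Two bonds form, C3-C5 and N1-C8. C3-N7 drops to a single bond, and C5-C8 drops to a double bond. The step drawn here, read from left to right, is a 1,3-dipolar cycloaddition of an azomethine imine to an alkyne.

What should one look for before any calculation? The forecaster reasoned that the acyl group on N1 would draw the negative charge into the carbonyl and make that nitrogen a moderate nucleophile. The forecaster judged that the methylene end would be the more electrophilic terminus. It reasoned that an unactivated terminal alkyne would leave neither partner strongly polarized, and that orbital interactions would control the step. It also thought that the isopropyl group beside the forming link would cost some energy, and that alkynes would be slightly poorer partners than alkenes. For the reaction energy, the forecaster reasoned that trading a triple bond and a polarized double bond for two new single bonds and a new double bond would release much energy. It expected the loss of charge separation to add to that.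

How high is the barrier? For the answer, energies are given in electronic energy at ωB97M-V/def2-TZVP//B3LYP-D3(BJ)/def2-SVP in the gas phase and a barrier is counted from the separated molecules, unless something else is named. The calculation places the saddle point at an 11.1 kcal/mol barrier above the separated molecules, in electronic energy at ωB97M-V/def2-TZVP//B3LYP-D3(BJ)/def2-SVP in the gas phase. The blind forecast of 17.0 kcal/mol for the barrier in electronic energy above the separated molecules at ωB97M-V/def2-TZVP//B3LYP-D3(BJ)/def2-SVP in the gas phase was 5.9 kcal/mol too high.

What happens to that figure as the kind of energy changes? Zero-point energy is the vibrational energy that a molecule keeps even in its lowest vibrational state. Including it leads to a 12.3 kcal/mol barrier above the separated molecules, in electronic energy with zero-point energy at ωB97M-V/def2-TZVP//B3LYP-D3(BJ)/def2-SVP in the gas phase. One rung on stands an 11.8 kcal/mol barrier above the separated molecules, in enthalpy at ωB97M-V/def2-TZVP//B3LYP-D3(BJ)/def2-SVP in the gas phase. Beyond it lies a 25.2 kcal/mol barrier above the separated molecules, in free energy (harmonic, 1 atm) at ωB97M-V/def2-TZVP//B3LYP-D3(BJ)/def2-SVP in the gas phase. A new treatment of the low modes gives a 25.7 kcal/mol barrier above the separated molecules, in free energy (low modes after Grimme, 1 atm) at ωB97M-V/def2-TZVP//B3LYP-D3(BJ)/def2-SVP in the gas phase. A change of standard state gives a 23.4 kcal/mol barrier above the separated molecules, in free energy (harmonic, 1 M) at ωB97M-V/def2-TZVP//B3LYP-D3(BJ)/def2-SVP in the gas phase. Both changes at once give a 23.8 kcal/mol barrier above the separated molecules, in free energy (low modes after Grimme, 1 M) at ωB97M-V/def2-TZVP//B3LYP-D3(BJ)/def2-SVP in the gas phase.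

Where does the count begin? Everything so far starts from the separated molecules. The other start is the complex at the reactant end of the path. From there the climb comes out as a 16.6 kcal/mol barrier above the complex of the two partners, in electronic energy at ωB97M-V/def2-TZVP//B3LYP-D3(BJ)/def2-SVP in the gas phase. The same start carries a 20.3 kcal/mol barrier above the complex of the two partners, in free energy (harmonic, 1 M) at ωB97M-V/def2-TZVP//B3LYP-D3(BJ)/def2-SVP in the gas phase.

Where does the step lead? The double-zeta geometry level shows a reaction energy that comes to -53.5 kcal/mol between the minima at the two ends of the path, in electronic energy at B3LYP-D3(BJ)/def2-SVP in the gas phase. The path has a reaction energy that comes to -52.6 kcal/mol between the minima at the two ends of the path, in electronic energy at ωB97M-V/def2-TZVP//B3LYP-D3(BJ)/def2-SVP in the gas phase. The step also has a reaction energy that comes to -58.2 kcal/mol between the separate, relaxed molecules of the two sides, in electronic energy at ωB97M-V/def2-TZVP//B3LYP-D3(BJ)/def2-SVP in the gas phase. The blind forecast of -42.0 kcal/mol for the reaction energy in electronic energy between the separate, relaxed molecules of the two sides at ωB97M-V/def2-TZVP//B3LYP-D3(BJ)/def2-SVP in the gas phase was 16.2 kcal/mol too high.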